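In the step `COC(=O)[c:2]1oc(=O)[cH:1][cH:8][cH:6]1.CO[C:4]#[CH:7]>>COC(=O)[C@@:2]12OC(=O)[C@@H:1]([CH:8]=[CH:6]1)[C:4](OC)=[CH:7]2`, what has to happen to the bonds C1-C4, C2-C7, C1-C8, C6-C2, C8-C6 and C4-C7?

As drawn, from left to right, this step is a Diels-Alder reaction of a 2-pyrone with an alkyne.

Two bonds form, C1-C4 and C2-C7, and the drawing shows none that breaks. One reactant, `COC(=O)[c:2]1oc(=O)[cH:1][cH:8][cH:6]1`, is a six-membered ring of five carbons and one oxygen, with a carbonyl group on the ring carbon that stands between that oxygen and C1. C2 lies on the other side of the ring oxygen and carries the methyl ester group, while C1 carries a hydrogen. C8 and C6, each with one hydrogen, link C1 to C2 along the carbon side of the ring. The other reactant, `CO[C:4]#[CH:7]`, is methoxyethyne: C4 carries the methoxy group, C7 carries a hydrogen, and C4-C7 is a triple bond.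

The new bond C1-C4 joins the ring carbon beside the carbonyl group to the alkyne carbon with the methoxy group, and the new bond C2-C7 joins the ring carbon with the ester group to the alkyne carbon with the hydrogen. C1-C8 drops to a single bond, C6-C2 drops to a single bond, and C8-C6 rises to a double bond. C4-C7 becomes a double bond. The product, `COC(=O)[C@@:2]12OC(=O)[C@@H:1]([CH:8]=[CH:6]1)[C:4](OC)=[CH:7]2`, is one molecule with two bridgehead carbons, C1 and C2, linked by three two-atom bridges: C8 and C6, C4 and C7, and the carbonyl carbon with the ring oxygen. Any two of these bridges close a six-membered ring with C1 and C2.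

The geometries come from B3LYP-D3(BJ)/def2-SVP and stay the same at both levels; the comparison is of electronic energies in the gas phase; by reaction energy is meant the difference between the separate, relaxed molecules of the two sides. The reaction energy of this step is -44.5 kcal/mol at B3LYP-D3(BJ)/def2-SVP, -48.4 kcal/mol at ωB97M-V/def2-TZVP; that is a shift of -3.9 kcal/mol. For this class (389 counted steps), the same change of level shifts the reaction energy by -2.1 kcal/mol in the median, by -3.2 kcal/mol to -1.2 kcal/mol in eight of ten; this step is among those counted and lies under that span. Given a further step of the class, its reaction energy at B3LYP-D3(BJ)/def2-SVP less 2.1 kcal/mol stands for the one at ωB97M-V/def2-TZVP, with a margin of 1.1 kcal/mol, as far as that span reaches from the median; what the margin covers is the shift's spread among the counted steps, not the error of either level. This step by the rule: -44.5 kcal/mol less 2.1 kcal/mol comes to -46.6 kcal/mol; the value computed at ωB97M-V/def2-TZVP is -48.4 kcal/mol; the difference, 1.8 kcal/mol, is outside the margin.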